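`C[Se@@:5](=[O:2])[CH2:7]/[CH:4]=[CH:1]/c1cccc([N+](=O)[O-])c1`

Start with the ring of reacting atoms, the place where the bonds change: at the saddle point C1, C4, C7, Se5 and O2 form a ring of five atoms. The step as drawn runs like this: `C[Se@@:5](=[O:2])[CH2:7]/[CH:4]=[CH:1]/c1cccc([N+](=O)[O-])c1>>C[Se:5][O:2][C@@H:1](c1cccc([N+](=O)[O-])c1)[CH:4]=[CH2:7]`. As drawn, from left to right, this step is a [2,3]-sigmatropic rearrangement of an allylic sulfoxide or selenoxide (the Mislow-Evans type).

Read the two sides against each other, as you can with a pencil. On the left, Se5 carries a methyl group, O2 and C7; C7 is joined to C4, and C4 is double-bonded to C1, which bears the nitro-substituted benzene ring. On the right, O2 sits on C1, and the double bond joins C4 and C7. So what changes? C1-O2 forms and C7-Se5 breaks. C4-C7 rises to a double bond, C1-C4 drops to a single bond, and Se5-O2 drops to a single bond.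

Where do the structures come from? The saddle point and the minima on both sides were optimised at B3LYP-D3(BJ)/def2-SVP in the gas phase, and each other level you meet here is a single point on those structures. How high is the barrier, then, and how far does that number differ from one level to another?

What follows is electronic energy at B3LYP-D3(BJ)/def2-SVP in the gas phase wherever nothing else is named, with each barrier counted from the minimum at the reactant end of the path. The calculation finds a barrier above the minimum at the reactant end of the path, in electronic energy at B3LYP-D3(BJ)/def2-SVP in the gas phase that comes to 8.2 kcal/mol. And from left to right? You are looking at a -13.4 kcal/mol reaction energy between the minima at the two ends of the path, in electronic energy at B3LYP-D3(BJ)/def2-SVP in the gas phase.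

Now take away the dispersion term. On the same geometries you get a barrier above the minimum at the reactant end of the path, in electronic energy at B3LYP/def2-SVP//B3LYP-D3(BJ)/def2-SVP in the gas phase that comes to 9.6 kcal/mol. For the two ends of the path you get a -13.9 kcal/mol reaction energy between the minima at the two ends of the path, in electronic energy at B3LYP/def2-SVP//B3LYP-D3(BJ)/def2-SVP in the gas phase. What does the dispersion term do to the barrier? At B3LYP-D3(BJ)/def2-SVP, in electronic energy, the D3(BJ) dispersion term lowers the barrier, counted from the minimum at the reactant end of the path, by 1.4 kcal/mol.

Turn next to another name on the list, PBE0-D3(BJ)/def2-SVP. What is the computed barrier there? You read a barrier above the minimum at the reactant end of the path, in electronic energy at PBE0-D3(BJ)/def2-SVP//B3LYP-D3(BJ)/def2-SVP in the gas phase that comes to 11.5 kcal/mol. The two ends of the path stand at a -12.8 kcal/mol reaction energy between the minima at the two ends of the path, in electronic energy at PBE0-D3(BJ)/def2-SVP//B3LYP-D3(BJ)/def2-SVP in the gas phase. Set that barrier beside the one from the optimisation level: with B3LYP-D3(BJ)/def2-SVP as the reference, PBE0-D3(BJ)/def2-SVP//B3LYP-D3(BJ)/def2-SVP gives a barrier, counted from the minimum at the reactant end of the path, that is 3.3 kcal/mol higher, in electronic energy in the gas phase.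

One level remains, ωB97X-D/def2-SVP. On those geometries the calculation comes out with a barrier above the minimum at the reactant end of the path, in electronic energy at ωB97X-D/def2-SVP//B3LYP-D3(BJ)/def2-SVP in the gas phase that comes to 14.8 kcal/mol. Across the step you then have a -16.4 kcal/mol reaction energy between the minima at the two ends of the path, in electronic energy at ωB97X-D/def2-SVP//B3LYP-D3(BJ)/def2-SVP in the gas phase. And beside the optimisation level? With B3LYP-D3(BJ)/def2-SVP as the reference, ωB97X-D/def2-SVP//B3LYP-D3(BJ)/def2-SVP gives a barrier, counted from the minimum at the reactant end of the path, that is 6.6 kcal/mol higher, in electronic energy in the gas phase.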